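A: The forecaster saw the two drawn structures, the two bonds that change and the question asked. It saw no number of the calculation. The reactant is `C/[C-:3]=C(\N)[N+:2](C)(N)[CH3:7]` and the product is `C[C:3](=C(N)[N:2](C)N)[CH3:7]`.

B: What do the drawings alone say?

A: In the reactant C3 bears a formal negative charge and N2 a formal positive one, and the methyl carbon C7 is bonded to N2. In the product C7 is bonded to C3, and neither formal charge remains. C7-N2 breaks and C7-C3 forms. One carbon stands between C3 and N2, so the reacting atoms make a ring of four.

B: How did the forecaster reason toward a barrier?

A: The forecaster reasoned that a methyl group has no lone pair to offer, so it would have to be partly bonded to both N2 and C3 at once. It reasoned that such a shift of a saturated carbon should be electronically costly, and that the small ring should add to the cost. Against that, the forecaster thought the nitrogen should leave readily since it sheds its positive charge, and it thought the carbanion should be a strong nucleophile. The forecaster concluded that the two influences would partly offset each other in the barrier.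

B: And the look of the transition state?

A: The forecaster expected the product to be much more stable than the reactant, since the charge separation would vanish. It inferred that the transition state should therefore resemble the reactant. C7-N2 was expected to be only somewhat stretched, and C7-C3 was expected to be still long.

B: Then the geometry. What does the saddle point look like?

A: The calculation gives 2.37 Å for C7-C3 and 2.02 Å for C7-N2 at the transition state.

B: And how far has each bond changed there?

A: A word on the measure: the bond orders are of Wiberg's kind, in the IAO basis and the charges are IAO charges, at B3LYP-D3(BJ)/def2-SVP on the data set's geometries. On that measure the calculation gives C7-C3 with a bond order of 0.45 at the transition state and C7-N2 with a bond order of 0.44. On the share of change: C7-C3 has made 40% of its change in bond order, and C7-N2 has made 54% of its change in bond order. For the pair, the two forming and breaking bonds have made 47% of their change in bond order on average. The calculation also gives a synchronicity of 0.85 at the transition state.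

B: Where does the charge sit?

A: The calculation puts -0.30 e on C3 at the transition state, -0.32 e on C7 and 0.02 e on N2.

B: Now the energies. What is the convention?

A: Throughout, barriers are counted from the reactant as the data set optimised it on its own; unless something else is named they are given in electronic energy, in the gas phase, at B3LYP-D3/TZVP. The RGD1 data set reports no path followed from this saddle point at a DFT level; it assigned the saddle point to this reaction with a trained classifier; the energies, at B3LYP-D3/TZVP, are the set's own, and the bond orders and charges are ours, at B3LYP-D3(BJ)/def2-SVP on the set's geometries.

B: How high is the climb?

A: The calculation gives a 33.4 kcal/mol barrier in electronic energy at B3LYP-D3/TZVP in the gas phase (above the reactant as the data set optimised it on its own).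

B: And the two sides against each other?

A: The calculation gives a reaction energy in electronic energy at B3LYP-D3/TZVP in the gas phase (between the molecules of the two sides, each as the data set optimised it on its own) that comes to -68.3 kcal/mol. For the way back it gives a reverse barrier in electronic energy at B3LYP-D3/TZVP in the gas phase (above the product as the data set optimised it on its own) that comes to 101.8 kcal/mol.

B: Item by item, then. The forming bond?

A: On C7-C3: the blind forecast of 2.25 Å for C7-C3 at the transition state was 0.12 Å too short, which counts as a hit.

B: The breaking bond?

A: On C7-N2: the forecast of 1.97 Å for C7-N2 was 0.05 Å too short, which counts as a hit.

B: The position of the transition state?

A: On that point, the blind forecast that the transition state would be early does not hold: this is a central transition state.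

B: And the barrier?

A: On the barrier, the blind forecast of 27.0 kcal/mol for the barrier in electronic energy at B3LYP-D3/TZVP in the gas phase (above the reactant as the data set optimised it on its own) was 6.4 kcal/mol too low.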